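Three bond changes make up `CO[B-:8](OC)([CH2:9]C)[N:4](C)[Cl:1]>>CO[B:8](OC)[N:4](C)[CH2:9]C.[Cl-:1]`: C9-N4 forms, C9-B8 breaks and N4-Cl1 breaks. The step drawn here, read from left to right, is a shift of carbon from boron to nitrogen with loss of chloride.

Look at the left side of the drawing. B8 carries two methoxy groups, the ethyl group through C9, and N4, and it bears the formal negative charge. N4 carries a methyl group and Cl1. On the right side, B8 is neutral and holds three substituents: the two methoxy groups and N4. N4 now holds the ethyl group, its methyl group and B8, and Cl1 stands alone as chloride. The methoxy groups are drawn alike on both sides, so the changes all sit at B8, N4, C9 and Cl1.

What I want from the calculation is one practical number: how high is the barrier for this step? That sounds simple, but one saddle point can be quoted as several numbers, all correct. From which point is the climb counted? How far does the figure move when the same structures are scored again with another method? And what does the surrounding medium do to it?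

To fix the terms: here the level is ωB97M-V/def2-TZVP//B3LYP-D3(BJ)/ma-def2-SVP (with p functions on hydrogen) in a conductor-like polarizable continuum model of tetrahydrofuran, energies are told in electronic energy and a barrier is measured from the reactant at its lowest located minimum, save where something else is named; the geometries were optimised in that medium too. Read that way, the step has a barrier of 16.8 kcal/mol in electronic energy above the reactant at its lowest located minimum at ωB97M-V/def2-TZVP//B3LYP-D3(BJ)/ma-def2-SVP (with p functions on hydrogen) in a conductor-like polarizable continuum model of tetrahydrofuran.

The path also has a starting point of its own, the minimum at its reactant end. Counted from there, the step has a barrier of 16.8 kcal/mol in electronic energy above the minimum at the reactant end of the path at ωB97M-V/def2-TZVP//B3LYP-D3(BJ)/ma-def2-SVP (with p functions on hydrogen) in a conductor-like polarizable continuum model of tetrahydrofuran.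

Next come the methods. The structures stay as they are, and only the energy is worked out again. Keeping the structures of the saddle point and of the minima on both sides as B3LYP-D3(BJ)/ma-def2-SVP (with p functions on hydrogen) gave them, the barrier in electronic energy above the reactant at its lowest located minimum in a conductor-like polarizable continuum model of tetrahydrofuran is 7.0 kcal/mol at B3LYP-D3(BJ)/ma-def2-SVP (with p functions on hydrogen), 9.6 kcal/mol at B3LYP-D3(BJ)/def2-TZVP, 17.2 kcal/mol at M06-2X/def2-TZVP, 13.3 kcal/mol at PBE0-D3(BJ)/def2-TZVP and 16.8 kcal/mol at ωB97M-V/def2-TZVP.

Then the surroundings, in three versions. Going from the gas phase to a conductor-like polarizable continuum model of tetrahydrofuran at B3LYP-D3(BJ)/ma-def2-SVP (with p functions on hydrogen), both on the geometries optimised in a conductor-like polarizable continuum model of tetrahydrofuran, in electronic energy, lowers the barrier, counted from the reactant at its lowest located minimum, by 3.5 kcal/mol. With the next medium, going from the gas phase to a conductor-like polarizable continuum model of dichloromethane at B3LYP-D3(BJ)/ma-def2-SVP (with p functions on hydrogen), both on the geometries optimised in a conductor-like polarizable continuum model of tetrahydrofuran, in electronic energy, lowers the barrier, counted from the reactant at its lowest located minimum, by 3.7 kcal/mol. With the third, going from the gas phase to a conductor-like polarizable continuum model of water at B3LYP-D3(BJ)/ma-def2-SVP (with p functions on hydrogen), both on the geometries optimised in a conductor-like polarizable continuum model of tetrahydrofuran, in electronic energy, lowers the barrier, counted from the reactant at its lowest located minimum, by 4.3 kcal/mol.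

That leaves the question of where the step leads. The step has a -67.8 kcal/mol reaction energy in electronic energy between the minima at the two ends of the path at ωB97M-V/def2-TZVP//B3LYP-D3(BJ)/ma-def2-SVP (with p functions on hydrogen) in a conductor-like polarizable continuum model of tetrahydrofuran. The path shows a -76.8 kcal/mol reaction energy in electronic energy between the minima at the two ends of the path at B3LYP-D3(BJ)/ma-def2-SVP (with p functions on hydrogen) in a conductor-like polarizable continuum model of tetrahydrofuran.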